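Start with what sits on the reacting atoms. The azide `C=C[N:3]=[N+:8]=[N-:1]` carries a vinyl group on N3, the inner nitrogen of the chain; N8 is the middle nitrogen with the formal positive charge, and N1 is the terminal nitrogen with the formal negative charge. The alkyne `COB(OC)[C:5]#[CH:9]` is terminal. C5 bears the boron atom with its two methoxy groups, and C9 bears only a hydrogen. The product `C=C[n:3]1[n:8][n:1][cH:9][c:5]1B(OC)OC` is a five-membered ring of three nitrogens and two carbons, with the vinyl group and the boron group on neighbouring ring atoms.

From the drawings, two new bonds are needed. N3-C5 forms between the vinyl-bearing nitrogen and the boron-bearing carbon. N1-C9 forms between the terminal nitrogen and the unsubstituted alkyne carbon. The triple bond C5-C9 ends as a ring bond in the product, and N8-N1 stays inside the ring as well.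

That leaves the questions a chemist wants settled. Does the ring close in a single event, or is there a stop on the way? Where on the path does the transition state lie? How high is the climb? And how far has each new bond come at given points of the path?

Two conventions come before any numbers. For everything that follows, energies are given in electronic energy at B3LYP-D3(BJ)/def2-SVP in the gas phase, unless something else is named, and a barrier is counted from the complex of the two partners. Also, bond orders are Wiberg bond orders in the IAO basis and charges are IAO charges.

On the shape of the route, the path runs in one stage. The things to look at on the way are the two nitrogen-carbon distances, their bond orders and the energy that goes with them. In the calculation, at 24% of the stretch of the path in which the bonds change the electronic energy at B3LYP-D3(BJ)/def2-SVP in the gas phase is 17.9 kcal/mol above the complex of the two partners, with N3-C5 at 2.35 Å (bond order 0.17), N1-C9 at 2.10 Å (0.30).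

Now the summit itself. Its position is stated plainly: the transition state lies at 31% of the stretch of the path in which the bonds change, and judged by how far the bond changes have come, the transition state is early. The top of the climb comes out as an 18.4 kcal/mol barrier in electronic energy above the complex of the two partners at B3LYP-D3(BJ)/def2-SVP in the gas phase. A single-point energy on the same geometries returns a 23.6 kcal/mol barrier in electronic energy above the complex of the two partners at ωB97M-V/def2-TZVP//B3LYP-D3(BJ)/def2-SVP in the gas phase.

How do the two new bonds progress beyond the summit? For the bond at the boron-bearing carbon, N3-C5 reaches half of its change at 62% of the stretch of the path in which the bonds change. For the bond at the carbon with the hydrogen, N1-C9 reaches half of its change at 45% of that stretch.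

What remains is the product end, where the five atoms have closed into the ring and the two contacts can be read as ring bonds. There, at 98% of the stretch of the path in which the bonds change the electronic energy at B3LYP-D3(BJ)/def2-SVP in the gas phase is 44.0 kcal/mol below the complex of the two partners, with N3-C5 at 1.49 Å (bond order 1.11), N1-C9 at 1.38 Å (1.28).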